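`COC(=O)[C:4]1=[CH:3][C@H:8]2C[C@@H](c3ncco3)[C@@H:7]1[O:9][C:2]2=O`

C4 carries the methyl ester group, and its ring neighbour C7 carries the bridging oxygen O9 and stands next to the ring carbon that bears the oxazole ring; the whole step as drawn is `COC(=O)[C:4]1=[CH:3][C@H:8]2C[C@@H](c3ncco3)[C@@H:7]1[O:9][C:2]2=O>>COC(=O)[C:4]1=[CH:7][C@H](c2ncco2)C[CH:8]=[CH:3]1.O=[C:2]=[O:9]`. As drawn, from left to right, this step is a retro-Diels-Alder loss of carbon dioxide from the bicyclic adduct of a 2-pyrone and an alkene.

Now the reactant, atom by atom. In `COC(=O)[C:4]1=[CH:3][C@H:8]2C[C@@H](c3ncco3)[C@@H:7]1[O:9][C:2]2=O` the carbocycle runs through C4, C3, C8, a methylene carbon, the carbon bearing the oxazole ring, and C7, which closes back to C4. C4 and C3 share the one carbon-carbon double bond of that ring. C3 carries a hydrogen and no other substituent. A lactone bridge spans C7 and C8: C7 is bonded to O9, O9 to the carbonyl carbon C2, and C2 to C8. C7 and C8 are the bridgeheads, each with one hydrogen, and three bridges join them: C4 and C3; the oxazole-bearing carbon and the methylene carbon; O9 and C2.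

The surroundings of the two bridgeheads differ. C7 has the ester-bearing C4 on one side and the oxazole-bearing carbon on the other, besides O9. C8 has C3 and the methylene carbon as neighbours, besides C2. The oxazole ring is attached through its carbon between nitrogen and oxygen, and neither it nor the ester group stands directly on C7 or C8.

Two bonds break: C8-C2 and C7-O9. These cuts free C2 and O9, which leave with the carbonyl oxygen on C2 as carbon dioxide, `O=[C:2]=[O:9]`. O9-C2 rises to a double bond. In the remaining carbocycle, C3-C4 drops to a single bond, while C8-C3 and C4-C7 each rise to a double bond. The product `COC(=O)[C:4]1=[CH:7][C@H](c2ncco2)C[CH:8]=[CH:3]1` is a cyclohexadiene whose two double bonds, C4-C7 and C8-C3, are joined through C3-C4. The ester group stays on C4, now a diene carbon. The oxazole-bearing carbon stands next to C7 on one side and next to the methylene carbon on the other, and that methylene carbon is bonded to C8. C7 and C8 are stereocentres in the reactant and alkene carbons in the product; the oxazole-bearing carbon is a stereocentre on both sides.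

A bond's progress is the share made of its change in Wiberg bond order from end to end of the path; the energies, electronic, in the gas phase, at B3LYP-D3(BJ)/def2-SVP, count from the minimum at the reactant end of the path. This step's barrier is 34.4 kcal/mol and its reaction energy -5.1 kcal/mol. The saddle point in numbers: C8-C2 1.83 Å (bond order 0.54) and C7-O9 2.14 Å (bond order 0.28). At the saddle point the two breaking bonds have come 55% of their way on the mean; its class, 246 steps computed alike, has a median of 54%, with eight of ten from 53% to 55%: this step lies at the upper edge of that span, within a point of its end. These steps split at their median reaction energy, -9.5 kcal/mol: the more downhill half has its saddle points at a median of 54%, the other half at 54%: within a point of each other: in this class the two halves do not part; this step is of the less downhill half. Three classes, computed alike and ordered by their median reaction energies, each with that median and, behind it, the median of how far the bonds have come at its saddle points: 92 steps of the kind a hydroboration of an alkyne by a free monomeric borane, boron and hydrogen adding to one side over four centres: -48.9 kcal/mol, 28%; this step's own class, 246 steps: -9.5 kcal/mol, 54%; 171 steps of the kind a 1,3-shift of a silyl group from carbon to oxygen: -7.8 kcal/mol, 54%. Of every 100 steps of this step's class 0 have the bond in C8-C2's place further along at the saddle point, 100 the one in C7-O9's place, and in 0 the two are level or no call can be made; in this step C7-O9 is the further along. In this step's class the bonds have come within one point of the class's median in eight of ten or more of the steps: so much to allow for on a next step of the class. At ωB97M-V/def2-TZVP the median reaction energy for this step's class would be about -6 kcal/mol in place of -9.5 kcal/mol. At ωB97M-V/def2-TZVP the median reaction energy for the 1,3-shift of a silyl group from carbon to oxygen would be about -10 kcal/mol in place of -7.8 kcal/mol.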